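Question: for the step `C/[C:5]([C:7](=O)[C@H:9](C)O)=[CH:1]/O>>C[C:5](=[C:7]=O)[C@H:1](O)[C@H:9](C)O`, what did a forecast made from the structures alone say about the saddle point and the barrier, what does the calculation give, and what became of each guess?

The forecaster could see the reactant `C/C(=C/O)C(=O)[C@H](C)O`, the product `CC(=C=O)[C@H](O)[C@H](C)O`, the list of bonds that change, the level and the medium. It could see no length, no bond order and no energy of the calculation.

The drawn structures say this much. In the reactant C9 carries a methyl group and a hydroxyl group and is bonded to the carbonyl carbon C7. C7 is bonded to C5, which carries a methyl group, and C5 is doubly bonded to C1, which carries a hydroxyl group. In the product C9 sits on C1. C9-C1 forms and C9-C7 breaks. C7-C5 rises to a double bond, and C5-C1 drops to a single bond. No hydrogen changes its place. The reacting atoms C9, C7, C5 and C1 form a ring of four atoms at the transition state.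

The forecaster pictured a shift of a saturated carbon in which C9 would have to bridge C7 and C1 in a tight arrangement. The forecaster reasoned that the methyl and hydroxyl groups on C9 would help the bridging carbon somewhat, and it thought that this help would not change the height of the barrier greatly. The forecaster judged the reactant to be stabilised by the conjugation of its enol and its ketone, whereas the product was thought to have lost that conjugation. From this it expected the product to lie above the reactant. The forecaster concluded that the transition state would be late. It expected a fairly short C9-C1 there and a noticeably stretched C9-C7, both as partial bonds.

Now the saddle point. The calculation gives 2.41 Å for C9-C1 and 2.04 Å for C9-C7 at the transition state. A word on terms: by bond order is meant the Wiberg bond order in the IAO basis, by charge the IAO charge, at B3LYP-D3(BJ)/def2-SVP on the data set's geometries. On the forming bond, C9-C1 has made 26% of its change in bond order at the transition state; on the breaking bond, C9-C7 has made 52% of its change in bond order. For the pair, the two forming and breaking bonds have made 39% of their change in bond order on average. The two bonds of the carbon frame appear as C7-C5 with a bond order of 1.48 and C5-C1 with a bond order of 1.11.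

The energies need their convention: unless something else is named, an energy here is an electronic energy at B3LYP-D3/TZVP in the gas phase, and a barrier is counted from the reactant as the data set optimised it on its own. The RGD1 data set gives the energies, at B3LYP-D3/TZVP; ours, on the set's geometries, are the bond orders and charges, at B3LYP-D3(BJ)/def2-SVP; the set assigned the saddle point to this reaction with a trained classifier, and it reports no path followed from it at a DFT level. For the forward step the calculation gives a barrier in electronic energy at B3LYP-D3/TZVP in the gas phase (above the reactant as the data set optimised it on its own) that comes to 76.0 kcal/mol. Between the two sides it gives a reaction energy in electronic energy at B3LYP-D3/TZVP in the gas phase (between the molecules of the two sides, each as the data set optimised it on its own) that comes to 5.2 kcal/mol. For the way back it gives a reverse barrier in electronic energy at B3LYP-D3/TZVP in the gas phase (above the product as the data set optimised it on its own) that comes to 70.8 kcal/mol.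

The verdicts come item by item. On the forming bond: the blind forecast of 2.15 Å for C9-C1 at the transition state came out 0.26 Å too short. On the breaking bond: the forecast of 2.10 Å for C9-C7 came out 0.06 Å too long, which counts as a hit. On the position of the transition state: the blind forecast that the transition state would be late does not hold: the transition state is early. On the barrier: the blind forecast of 52.0 kcal/mol for the barrier in electronic energy at B3LYP-D3/TZVP in the gas phase (above the reactant as the data set optimised it on its own) came out 24.0 kcal/mol too low.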